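`N#C[C@H:9]([F:6])[CH2:7][SiH3:5]`

Notes to self, from the drawing: fluorine F6 and a cyano group sit on C9 of `N#C[C@H:9]([F:6])[CH2:7][SiH3:5]`, and a silyl group, with its silicon Si5, sits on the neighbouring carbon C7. The whole step as drawn: `N#C[C@H:9]([F:6])[CH2:7][SiH3:5]>>N#C[CH:9]=[CH2:7].[F:6][SiH3:5]`. As drawn, from left to right, this step is a four-centre beta-elimination of a 2-substituted ethylsilane. The left side is that one open-chain molecule. The right side holds two molecules: acrylonitrile, `[CH2:7]=[CH:9]C#N`, and fluorosilane, `[F:6][SiH3:5]`. One bond is new on the product side, Si5-F6, and it gives the fluorosilane. Two bonds are gone: Si5-C7, which parted the silyl group from the carbon chain, and C9-F6, which parted the fluorine from C9. C7-C9 rises to a double bond, the alkene of acrylonitrile. C9 is a stereocentre on the left as drawn; on the right it is an alkene carbon and the molecule has no stereocentre. Everything here is at B3LYP-D3(BJ)/def2-SVP in the gas phase, the geometries and harmonic frequencies too; in this class one molecule becomes two; both reaction energies are differences between the separate, relaxed molecules of the two sides, product side less reactant side. This step's reaction energy: -13.7 kcal/mol in electronic energy, -15.9 kcal/mol with zero-point energy; the correction is -2.2 kcal/mol. Every vibration keeps some energy even at absolute zero, its zero-point energy; one molecule ends as two, so some vibrations have turned into free motion, and the product side holds less zero-point energy. Taking every class together, over 8,144 computed steps in which one molecule becomes two, none larger than 24 non-hydrogen atoms, the median correction is -3.8 kcal/mol, four in five from -5.0 kcal/mol to -2.4 kcal/mol; where no class is known, take 3.8 kcal/mol off the electronic reaction energy and keep a margin of 1.4 kcal/mol. In this one class 158 steps are counted: median correction -2.2 kcal/mol, four fifths of them between -3.1 kcal/mol and -1.8 kcal/mol; this step's own correction lies inside that range. On a further step of the class the estimate of the reaction energy with zero-point energy is its electronic reaction energy less 2.2 kcal/mol, give or take 0.9 kcal/mol (how far that range reaches from its median); a margin here is on the correction alone, not on the reaction energy's own accuracy. On this step the coarser rule gives -17.5 kcal/mol against -15.9 kcal/mol computed: 1.6 kcal/mol apart, outside the coarser rule's margin of 1.4 kcal/mol. With the class's median, -13.7 kcal/mol less 2.2 kcal/mol, the estimate for this step, -15.9 kcal/mol, meets the computed value to the tenth; on this step the class's rule is the closer of the two.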